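`N#CC[N:6]=[N+:4]=[N-:7].CC(=O)OCC[C:9]#[CH:3]`

Let us start with what is drawn on the board. The azide has three nitrogens in a row: N6 carries a cyanomethyl group, N4 is the central nitrogen and N7 is the free end. The alkyne has a terminal carbon, C3, with its hydrogen, and an inner carbon, C9, with a two-carbon chain that ends in an acetate ester. We write the whole step out as `N#CC[N:6]=[N+:4]=[N-:7].CC(=O)OCC[C:9]#[CH:3]>>CC(=O)OCC[c:9]1[n:6](CC#N)[n:4][n:7][cH:3]1`. We draw two new bonds, N6-C9 and N7-C3. The product holds a five-membered ring with three nitrogens in it.

As drawn, from left to right, this step is a 1,3-dipolar cycloaddition of an azide to an alkyne.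

The forecaster reasoned that the cyano group would withdraw electron density only inductively. That should make the azide a marginally better partner. The forecaster judged that the chain on C9 would leave the alkyne unperturbed. It reasoned that neither partner would be polarized, which would keep the barrier up. It also expected the bond between substituted C9 and substituted N6 to add to the barrier. The forecaster reasoned that turning the pi bonds of both partners into a triazole ring should release a great deal of energy. It expected the substituents to change that energy very little.

We now fix our convention: unless the sentence names something else, read every energy as electronic energy at ωB97M-V/def2-TZVP on geometries from B3LYP-D3(BJ)/def2-SVP in the gas phase and every barrier as measured from the separated molecules. For the saddle point the calculation finds a 15.3 kcal/mol barrier at ωB97M-V/def2-TZVP//B3LYP-D3(BJ)/def2-SVP in the gas phase, in electronic energy, above the separated molecules. On the height of that climb, the blind forecast of 25.0 kcal/mol for the barrier in electronic energy above the separated molecules at ωB97M-V/def2-TZVP//B3LYP-D3(BJ)/def2-SVP in the gas phase came out 9.7 kcal/mol too high.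

Let us go through the kinds of energy on the board. Next comes a 16.4 kcal/mol barrier at ωB97M-V/def2-TZVP//B3LYP-D3(BJ)/def2-SVP in the gas phase, in electronic energy with zero-point energy, above the separated molecules. Enthalpy brings a 15.9 kcal/mol barrier at ωB97M-V/def2-TZVP//B3LYP-D3(BJ)/def2-SVP in the gas phase, in enthalpy, above the separated molecules. The free energy entry is a 29.5 kcal/mol barrier at ωB97M-V/def2-TZVP//B3LYP-D3(BJ)/def2-SVP in the gas phase, in free energy (harmonic, 1 atm), above the separated molecules.

The treatment of low modes after Grimme gives each vibration an entropy between that of a harmonic oscillator and that of a free rotor, closer to the rotor the softer the vibration, and it leaves zero-point energy and enthalpy harmonic. With that treatment we write a 30.3 kcal/mol barrier at ωB97M-V/def2-TZVP//B3LYP-D3(BJ)/def2-SVP in the gas phase, in free energy (low modes after Grimme, 1 atm), above the separated molecules. A change of standard state gives a 27.6 kcal/mol barrier at ωB97M-V/def2-TZVP//B3LYP-D3(BJ)/def2-SVP in the gas phase, in free energy (harmonic, 1 M), above the separated molecules. With both changes we reach a 28.4 kcal/mol barrier at ωB97M-V/def2-TZVP//B3LYP-D3(BJ)/def2-SVP in the gas phase, in free energy (low modes after Grimme, 1 M), above the separated molecules.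

Now we turn to where the step leads. The geometry level gives a reaction energy of -66.4 kcal/mol at B3LYP-D3(BJ)/def2-SVP in the gas phase, in electronic energy, between the minima at the two ends of the path. The path has a reaction energy of -67.9 kcal/mol at ωB97M-V/def2-TZVP//B3LYP-D3(BJ)/def2-SVP in the gas phase, in electronic energy, between the minima at the two ends of the path. We also note a reaction energy of -76.2 kcal/mol at ωB97M-V/def2-TZVP//B3LYP-D3(BJ)/def2-SVP in the gas phase, in electronic energy, between the separate, relaxed molecules of the two sides. The blind forecast of -61.0 kcal/mol for the reaction energy in electronic energy between the separate, relaxed molecules of the two sides at ωB97M-V/def2-TZVP//B3LYP-D3(BJ)/def2-SVP in the gas phase came out 15.2 kcal/mol too high.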